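Start with the drawing: `C[N:3]=[N+:4]=[N-:8].CC(C)[C:9]1=[CH:6]CCC1>>CC(C)[C@@:9]12CCC[C@@H:6]1[N:8]=[N:4][N:3]2C`. N3 carries the methyl group, and N8 is the bare end of the azide. C9 carries the isopropyl group, C6 carries one hydrogen, and the double bond joining them lies in a five-membered ring. N3-C9 forms and N8-C6 forms. C9-C6 drops to a single bond, and N3-N4 drops to a single bond. The product has a new five-membered ring holding all three nitrogens, fused to the old ring at C9 and C6.

As drawn, from left to right, this step is a 1,3-dipolar cycloaddition of an azide to an alkene.

How hard should this be from the structures alone? The forecaster judged azides to be sluggish partners, and it thought this unactivated alkene would offer them no help. It expected the isopropyl group on C9 to make matters harder, since a quaternary carbon would have to be built there. The forecaster reasoned that trading two pi bonds for two sigma bonds should release energy. It also expected the weak new ring and the quaternary carbon to trim that gain.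

Next comes the height of the step. What follows is electronic energy at ωB97M-V/def2-TZVP on geometries from B3LYP-D3(BJ)/def2-SVP in the gas phase, with each barrier counted from the separated molecules, wherever nothing else is named. The saddle point stands at a barrier of 18.3 kcal/mol above the separated molecules, in electronic energy at ωB97M-V/def2-TZVP//B3LYP-D3(BJ)/def2-SVP in the gas phase. The blind forecast of 24.0 kcal/mol for the barrier in electronic energy above the separated molecules at ωB97M-V/def2-TZVP//B3LYP-D3(BJ)/def2-SVP in the gas phase turned out 5.7 kcal/mol too high.

The same saddle point can be quoted in other kinds of energy. Adding the zero-point term gives a barrier of 19.3 kcal/mol above the separated molecules, in electronic energy with zero-point energy at ωB97M-V/def2-TZVP//B3LYP-D3(BJ)/def2-SVP in the gas phase. Going on to enthalpy gives a barrier of 18.7 kcal/mol above the separated molecules, in enthalpy at ωB97M-V/def2-TZVP//B3LYP-D3(BJ)/def2-SVP in the gas phase.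

The free energy of activation is the gap in free energy between the starting point and the saddle point, the quantity that governs the rate of a step. For this step the calculation has a barrier of 32.4 kcal/mol above the separated molecules, in free energy (harmonic, 1 atm) at ωB97M-V/def2-TZVP//B3LYP-D3(BJ)/def2-SVP in the gas phase. A different treatment of the low modes brings a barrier of 32.6 kcal/mol above the separated molecules, in free energy (low modes after Grimme, 1 atm) at ωB97M-V/def2-TZVP//B3LYP-D3(BJ)/def2-SVP in the gas phase. Changing the standard state brings a barrier of 30.5 kcal/mol above the separated molecules, in free energy (harmonic, 1 M) at ωB97M-V/def2-TZVP//B3LYP-D3(BJ)/def2-SVP in the gas phase. Making both changes brings a barrier of 30.8 kcal/mol above the separated molecules, in free energy (low modes after Grimme, 1 M) at ωB97M-V/def2-TZVP//B3LYP-D3(BJ)/def2-SVP in the gas phase.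

The starting point of the count is a choice as well. The two partners also form a complex at the reactant end of the path, and that minimum is a starting point of its own. From there the climb comes to a barrier of 22.9 kcal/mol above the complex of the two partners, in electronic energy at ωB97M-V/def2-TZVP//B3LYP-D3(BJ)/def2-SVP in the gas phase. Its free-energy counterpart is a barrier of 26.2 kcal/mol above the complex of the two partners, in free energy (harmonic, 1 M) at ωB97M-V/def2-TZVP//B3LYP-D3(BJ)/def2-SVP in the gas phase.

That leaves the place where the step leads. The path ends with a reaction energy that comes to -29.0 kcal/mol between the minima at the two ends of the path, in electronic energy at ωB97M-V/def2-TZVP//B3LYP-D3(BJ)/def2-SVP in the gas phase. The geometry method reaches a reaction energy that comes to -24.6 kcal/mol between the minima at the two ends of the path, in electronic energy at B3LYP-D3(BJ)/def2-SVP in the gas phase. The full balance shows a reaction energy that comes to -33.6 kcal/mol between the separate, relaxed molecules of the two sides, in electronic energy at ωB97M-V/def2-TZVP//B3LYP-D3(BJ)/def2-SVP in the gas phase. The blind forecast of -22.0 kcal/mol for the reaction energy in electronic energy between the separate, relaxed molecules of the two sides at ωB97M-V/def2-TZVP//B3LYP-D3(BJ)/def2-SVP in the gas phase turned out 11.6 kcal/mol too high.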